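`O=[c:5]1[o:1][n:3][c:9](-[c:4]2ccc(-c3ccccc3)nc2)[o:2]1>>O=[C:5]=[O:1].c1ccc(-c2cc[c:4]([N:3]=[C:9]=[O:2])cn2)cc1`

`O=[c:5]1[o:1][n:3][c:9](-[c:4]2ccc(Oc3ccccc3)nc2)[o:2]1>>O=[C:5]=[O:1].c1ccc(Oc2cc[c:4]([N:3]=[C:9]=[O:2])cn2)cc1`

The two reactions shown share their class: either one, taken from left to right as drawn, is a loss of carbon dioxide from a dioxazolone to an isocyanate (the Lossen type).

Both reactions share one reacting core and one set of bond changes. On the left-hand side of each stands a single molecule: a five-membered ring of C5, O1, N3, C9 and O2, with a carbonyl oxygen on C5 and a pyridine ring bound through its carbon C4 to C9. On the right-hand side stand two molecules: carbon dioxide, made up of C5, O1 and the carbonyl oxygen, and an isocyanate, in which the chain of N3, C9 and O2 is attached to C4 through N3. The new bond C4-N3 forms between the pyridine carbon and the nitrogen of the five-membered ring. C4-C9 breaks. N3-O1 and C5-O2 break as well, so the five-membered ring is gone. O1-C5 rises to a double bond, and C9-O2 rises to a double bond.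

The two members differ in one group. The phenyl member carries a phenyl group, bound through one of its carbons, and the phenoxy member a phenoxy group, bound through its oxygen, on the same pyridine carbon. That carbon lies next to the pyridine nitrogen and opposite C4, three ring bonds away from C4 in either direction, so the group stands further off: on no atom whose bonds change and next to none. Its place is the same on both sides of each reaction.

Both reaction energies are defined alike: the difference between the separate, relaxed molecules of the two sides, with the left-hand side subtracted; in the solvent model no structure is relaxed again: reactants and products stand as optimised in the gas phase; neither the kind of energy nor the level changes: each number is an electronic reaction energy at B3LYP-D3(BJ)/def2-SVP; which member has the lower, that is the more negative, reaction energy is said only for differences above 1.0 kcal/mol.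

Taken in the gas phase, the reaction energy is -41.3 kcal/mol in the phenyl member's case and -40.1 kcal/mol in the phenoxy member's: the phenyl member is lower in reaction energy by 1.2 kcal/mol.

In a conductor-like polarizable continuum model of acetonitrile the reaction energy of the phenyl member is -40.6 kcal/mol and that of the phenoxy member -39.2 kcal/mol; the difference comes to 1.4 kcal/mol, and the lower value belongs to the phenyl member.

The difference, the phenoxy member's reaction energy less the phenyl member's, is itself a reaction energy: that of a formal exchange, the phenoxy member's reaction run forwards and the phenyl member's run backwards.

Between the gas phase and the conductor-like model of acetonitrile the shifts in reaction energy are +0.7 kcal/mol for the phenyl member, +0.9 kcal/mol for the phenoxy member: the difference goes from +1.2 kcal/mol to +1.4 kcal/mol, a change of 0.2 kcal/mol.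

For 269 pairs from 190 reactions of the class, a pair's difference changes by a median of 0.2 kcal/mol, against 1.1 kcal/mol for a reaction energy alone, both as sizes; in eight pairs out of ten the change is 0.5 kcal/mol or less; for the 104 pairs that can be ranked in the gas phase, the ranking in the conductor-like model of acetonitrile is the same in 96, reversed in none and too close to call in 8; this pair is part of that count.

In the case of one more pair from this class, take the difference in the conductor-like model of acetonitrile to be its value in the gas phase: within 0.5 kcal/mol of that value eight times out of ten; of the 104 ranked pairs the ranking survives in 96; the 0.2 kcal/mol of a difference compares with 1.1 kcal/mol for a reaction energy on its own: at least double; agreement between the two settings is counted; the accuracy of the continuum model is a separate matter.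

The rule, applied to this pair, misses by 0.2 kcal/mol, within the 0.5 kcal/mol allowed; and the phenyl member keeps the lower reaction energy from the gas phase to the conductor-like model of acetonitrile.

How often such an estimate holds was counted on some computed cases of the class; for further cases it may hold less often.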